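`C[C@H:6](C(F)(F)F)[CH2:2][O:7][CH:5]=[O:1]>>C[C:6](C(F)(F)F)=[CH2:2].[O:7]=[CH:5][OH:1]`

`COC[C@@H:6](C)[CH2:2][O:7][CH:5]=[O:1]>>COC[C:6](C)=[CH2:2].[O:7]=[CH:5][OH:1]`

Each of the two reactions drawn here, read from left to right, is an ester pyrolysis (syn elimination of an acid from a carboxylic or carbonic ester).

Both reactants are formate esters of a branched primary alcohol, and the reacting part is the same in each. The formyl carbon C5 carries the carbonyl oxygen O1 and the ester oxygen O7; O7 is joined to the methylene carbon C2; C2 is joined to C6; and C6 carries the hydrogen H6 and a methyl group. H6-O1 forms, H6-C6 breaks and C2-O7 breaks. C6-C2 rises to a double bond, O7-C5 rises to a double bond and C5-O1 drops to a single bond. At the transition state the reacting atoms form a ring of six atoms: O1, C5, O7, C2, C6 and H6. The one change between the reactions is the remaining group on C6, an atom that gives up a bond in the reaction. In the trifluoromethyl member that group is trifluoromethyl, bonded straight to C6. In the methoxymethyl member it is methoxymethyl, bonded to C6 through its methylene carbon, with the ether oxygen on that carbon. Neither group has a bond that changes. The products are formic acid, the same in both, and an alkene with its methylene end at C2, where C6 carries the methyl group and the varied group.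

The geometries come from B3LYP-D3(BJ)/def2-SVP for both levels; all barriers here are electronic energies in the gas phase; which barrier is the lower is said only for gaps over 1.0 kcal/mol; the zero of both barriers is the reactant at its lowest located minimum. The trifluoromethyl member's barrier stands at 55.1 kcal/mol and the methoxymethyl member's at 56.6 kcal/mol at M06-2X/def2-TZVP, a gap of 1.5 kcal/mol with the trifluoromethyl member as the lower. For the trifluoromethyl member the barrier at ωB97M-V/def2-TZVP is 52.5 kcal/mol, for the methoxymethyl member it is 53.9 kcal/mol: the two lie 1.4 kcal/mol apart, and the trifluoromethyl member has the lower barrier. Between M06-2X/def2-TZVP and ωB97M-V/def2-TZVP the two barriers move by -2.6 kcal/mol (the trifluoromethyl member) and -2.7 kcal/mol (the methoxymethyl member); with its sign, as the methoxymethyl member's barrier less the trifluoromethyl member's, the gap reads +1.5 kcal/mol and then +1.4 kcal/mol: a move of 0.1 kcal/mol. For the 154 pairs counted in this class, which 164 reactions make up, the sizes of the moves have these medians: 2.5 kcal/mol for a barrier, 0.3 kcal/mol for a gap; for eight of ten gaps the move is 0.8 kcal/mol or less; the order that is called at M06-2X/def2-TZVP, in 100 pairs, stands at ωB97M-V/def2-TZVP in 98, is turned round in none and is too close to call in 2; this pair is one of those counted. Should a further pair of this class come up, the gap at ωB97M-V/def2-TZVP is usually found within 0.8 kcal/mol of the gap at M06-2X/def2-TZVP; a barrier by itself moves by 2.5 kcal/mol in the median, at least twice as far as a gap (0.3 kcal/mol); how true either level is lies outside these numbers. For this pair the gap's move is 0.1 kcal/mol: within the 0.8 kcal/mol that covers eight cases of ten; and the order stands: the lower barrier is the trifluoromethyl member's at M06-2X/def2-TZVP and at ωB97M-V/def2-TZVP.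

How often such an estimate holds was counted on some computed cases of the class; for further cases it may hold less often.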